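`CCC(=O)/[CH:8]=[CH:6]/[CH2:3][B:7](OC)OC`

Start with the groups on the three-carbon chain C3, C6, C8 in the drawing: `CCC(=O)/[CH:8]=[CH:6]/[CH2:3][B:7](OC)OC>>CCC(=O)[C@H:8]([CH:6]=[CH2:3])[B:7](OC)OC`. As drawn, from left to right, this step is a 1,3-borotropic shift of an allylboron compound.

At one end of the chain, C3 is a methylene carbon that carries the boron atom B7, and B7 also bears two methoxy groups through its two boron-oxygen bonds. At the other end, C8 bears one hydrogen and a propanoyl group, with the carbonyl carbon bonded directly to C8. Between them stands C6, which bears one hydrogen. The reactant is thus a ketone with an ethyl group on one side of the carbonyl group and, on the other, a carbon-carbon double bond between C8 and C6, drawn trans, which leads on through C3 to boron. Both molecules are neutral, and they are isomers: the same atoms are present on each side of the arrow.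

Four bonds change. B7-C8 forms and B7-C3 breaks, so boron stays bonded to one carbon and two oxygens, but the carbon is now a different one. C3-C6 rises to a double bond, and C6-C8 drops to a single bond. The ethyl group, the carbonyl group and both methoxy groups are drawn the same on both sides.

What is new in the product is a terminal vinyl group made of C6 and C3, and a carbon, C8, that now bears boron, hydrogen, the propanoyl group and that vinyl group. These are four different groups, and C8 is drawn as a stereocentre.

Geometries from B3LYP-D3(BJ)/def2-SVP; on them electronic energies in the gas phase, barriers from the reactant at its lowest located minimum. 37.4 kcal/mol at B3LYP-D3(BJ)/def2-SVP, 39.6 kcal/mol at B3LYP-D3(BJ)/def2-TZVP: this step's barrier moves by +2.2 kcal/mol between the two. Its class, 87 steps computed alike, has a median of +2.2 kcal/mol for that change, with eight of ten from +1.6 kcal/mol to +2.8 kcal/mol: this step lies inside that span. The barrier at B3LYP-D3(BJ)/def2-SVP with the class's median added came within 0.6 kcal/mol of the barrier at B3LYP-D3(BJ)/def2-TZVP in eight of ten or more of these steps: allow for as much on a next step of the class. For this step too the sum came within the allowance: 39.6 kcal/mol, 0.0 kcal/mol from its barrier at B3LYP-D3(BJ)/def2-TZVP; with nothing added the two barriers lie 2.2 kcal/mol apart; this step is one of the 87 steps counted.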